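The question: which bonds have to be made and broken in `C=C(C)[C:1]1([C:9](=C)C)[O:3][CH:2]1N>>C=C(C)[C:1](=[O:3])[CH:2](N)[C:9](=C)C`, and how does the barrier of this step stand among its like?

Sorted by what happens to the bonds, this step stands with steps that start from one molecule, from two public data sets, recomputed at one level, in which likewise a carbon-carbon bond forms, a carbon-carbon bond breaks, a carbon-oxygen bond breaks and a carbon-oxygen single bond becomes a double bond. The sorting looks at the changing bonds and at which of them share an atom, at nothing beyond in the molecule; the members hold up to 10 non-hydrogen atoms.

C2-C9 has to be made, and C1-C9 and C2-O3 have to be broken, while C1-O3 rises to a double bond. Each of the four atoms C1, C2, C9 and O3 stands in two of these four changing bonds. The reactant is an oxirane with ten non-hydrogen atoms, and its ring of three atoms is made up of C1, C2 and O3. C1 carries no hydrogen: it bears two isopropenyl groups. One of these is attached through C9, whose other neighbours are a methylene end, held by a double bond, and a methyl group. C2 bears one hydrogen and an amino group. C9 is bonded to C1 in the reactant and to C2 in the product, and it is an alkene carbon on both sides of the reaction. At the saddle point the reacting atoms form a ring of four atoms. The product is an isomer of the reactant, an open-chain amino ketone with no ring. Its carbonyl group is new, with C1 bearing O3 by a double bond, and C1 also bears C2 and one isopropenyl group. C2 now bears the amino group, its hydrogen and the isopropenyl group attached through C9.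

Measured from the minimum at the reactant end of the path, the two barriers share one level, B3LYP-D3(BJ)/def2-SVP, which also gave geometries and harmonic frequencies; the gas counts as ideal, 1 atm, 298.15 K; in this class one molecule passes through the saddle point. To reach a free energy of activation the electronic barrier is corrected for zero-point energy, for thermal enthalpy and, through minus the temperature times its change, for entropy. For this step the calculation gives 40.6 kcal/mol in electronic energy and 38.8 kcal/mol in free energy: its correction is -1.8 kcal/mol. -2.6 kcal/mol is the median correction over 101 of the class's steps, and -4.7 kcal/mol to -1.3 kcal/mol holds four in five of them; the step told here lies inside that range. Taking 2.6 kcal/mol off the electronic barrier of each of these steps gave the one in free energy to within 2.1 kcal/mol in at least four cases in five: the margin to keep. Here: 38.0 kcal/mol with the median correction, 38.8 kcal/mol by the calculation: 0.8 kcal/mol apart, inside the margin.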